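`[F:8][C:3][F:7].CC(C)(c1ccc(Br)cc1)[C:2]#[CH:4]`

Which bonds have to be made and broken among C2, C3 and C4 in `[F:8][C:3][F:7].CC(C)(c1ccc(Br)cc1)[C:2]#[CH:4]>>CC(C)(c1ccc(Br)cc1)[C:2]1=[CH:4][C@:3]1([F:8])[F:7]`? As drawn, from left to right, this step is an addition of a singlet carbene to an alkyne (a cyclopropene forms).

Two bonds have to be made, C3-C4 and C3-C2, and the drawing shows no bond that has to be broken outright. C4-C2 is drawn as a triple bond on the left and as a double bond on the right. One of the two molecules is difluorocarbene. Its carbon, C3, carries two fluorine atoms, F7 and F8, and these two single bonds are the only bonds that C3 has as drawn. The other molecule is a terminal alkyne. C4 is its end carbon and bears one hydrogen. C2 is its inner carbon and bears a quaternary carbon, which carries two methyl groups and a benzene ring. That benzene ring is attached two bonds away from C2, and its bromine atom stands on the ring carbon para to the point of attachment. What is new in the product is a three-membered ring of C2, C3 and C4, closed by C3-C4 and C3-C2. C3 now has four single bonds, to F7, F8, C2 and C4. C4 bears its hydrogen and C2 bears the quaternary carbon, and these two ring atoms share the double bond.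

The two barriers are taken from the separated molecules; one level serves throughout, B3LYP-D3(BJ)/def2-SVP in the gas phase, for geometries and harmonic frequencies too; in this class two molecules meet at the saddle point. The zero-point energy is the vibrational energy left at absolute zero; the saddle point's share less the starting point's is added to the electronic barrier. This step's barrier: 4.2 kcal/mol in electronic energy, 4.9 kcal/mol with zero-point energy; the correction is +0.7 kcal/mol. Among 94 steps of this class the correction runs from +0.6 kcal/mol to +0.9 kcal/mol in four cases of five, with +0.8 kcal/mol as its median; the step told here lies inside that range. The rule to carry over: electronic barrier plus 0.8 kcal/mol gives the barrier with zero-point energy, within 0.2 kcal/mol for at least four in five counted steps. Here: 5.0 kcal/mol by the sum, 4.9 kcal/mol by the calculation: 0.1 kcal/mol apart, inside the margin. B3LYP-D3(BJ)/def2-SVP puts this step's electronic barrier too low: on the same geometries ωB97M-V/def2-TZVP gives 11.2 kcal/mol.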